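At the reactant end of the path stand two separate molecules. The reaction as drawn is `[CH2:7]=[S+:4][O-:9].C/[CH:5]=[CH:2]\c1cc(F)cc(F)c1>>C[C@@H:5]1[CH2:7][S:4][O:9][C@@H:2]1c1cc(F)cc(F)c1`. The step drawn here, read from left to right, is a 1,3-dipolar cycloaddition of a sulfine (a thiocarbonyl oxide) to an alkene.

In the sulfine, S4 carries a formal positive charge. It is bound to the methylene carbon C7 by a double bond and by a single bond to O9, which carries a formal negative charge. In the alkene, C5 and C2 share a double bond. C5 bears a methyl group, and C2 bears a phenyl ring with fluorine atoms at its two meta positions.

Two bonds form: C7-C5, a new bond between the methylene carbon and the methyl-bearing alkene carbon, and O9-C2, a new bond between the oxygen and the aryl-bearing alkene carbon. C7-S4 drops to a single bond, and C5-C2 drops to a single bond. In the product, C7, S4, O9, C2 and C5 make up a ring of five atoms, with sulfur and oxygen side by side and no formal charges left. The methyl group stays on C5 and the aryl ring on C2. The calculation follows the endo path, and at its transition state the reacting atoms form a ring of five atoms.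

By bond order is meant the Wiberg bond order in the IAO basis. Barriers are counted from the complex of the two partners; unless something else is named they are given in electronic energy, in the gas phase, at B3LYP-D3(BJ)/def2-SVP. Two atom pairs are the ones to watch along the path: C7 with C5, and O9 with C2. For these pairs, 4% into the stretch of the path in which the bonds change, the electronic energy at B3LYP-D3(BJ)/def2-SVP in the gas phase stands at 9.3 kcal/mol above the complex of the two partners; C7-C5 is 2.61 Å long (bond order 0.08), O9-C2 is 2.66 Å long (0.05).

Where does the transition state lie? The transition state comes at 33% of the stretch of the path in which the bonds change, and judged by how far the bond changes have come, the transition state is early. The calculation places this saddle point at a 16.4 kcal/mol barrier in electronic energy above the complex of the two partners at B3LYP-D3(BJ)/def2-SVP in the gas phase, set beside a 25.4 kcal/mol barrier in electronic energy above the complex of the two partners at ωB97M-V/def2-TZVP//B3LYP-D3(BJ)/def2-SVP in the gas phase. The path runs in one stage.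

Which of the two new bonds has come further at the transition state? At the transition state, C7-C5 is further along than O9-C2.

Do the two new bonds change together or one after the other? Along the path C7-C5 changes before O9-C2. In figures, C7-C5 is half changed at 37% of the stretch of the path in which the bonds change, and O9-C2 is half changed at 64% of that stretch.

Now C7-C5 and O9-C2 once more. 74% into the stretch of the path in which the bonds change, the electronic energy at B3LYP-D3(BJ)/def2-SVP in the gas phase stands at 3.3 kcal/mol below the complex of the two partners; C7-C5 is 1.59 Å long (bond order 0.94), O9-C2 is 2.01 Å long (0.59).

The point at 74% of that stretch is not the path's end: its energy stands 33.1 kcal/mol above the minimum at the product end of the path. The step has a reaction energy in electronic energy between the minima at the two ends of the path at B3LYP-D3(BJ)/def2-SVP in the gas phase that comes to -36.4 kcal/mol. Oxidised sulfur needs a larger basis than def2-SVP. This step's reaction energy is better taken from ωB97M-V/def2-TZVP, which on the same geometries gives -31.0 kcal/mol.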